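Notes to self on this rearrangement. What the forecaster could see: the two drawn structures, the bonds that change, and what was asked. What it could not see: any length, any bond order, any energy. The step is `O[C@@H:2]1[O:3][C@H:7]1[O+:4]=[CH-:6]>>O[CH:2]([CH:7]=[O:3])[CH:6]=[O:4]`.

Reading the drawing myself. The reactant `[CH-:6]=[O+:4][C@@H:7]1[O:3][C@H:2]1O` has a three-membered ring made of C2, O3 and C7. C2 carries a hydroxyl group. C7 carries O4, drawn with a formal positive charge, and O4 is bonded to C6, drawn with a formal negative charge. The product `[O:3]=[CH:7][CH:2](O)[CH:6]=[O:4]` has no ring and no formal charges. Between the two drawings C2-O3 breaks, C7-O4 breaks, and C2-C6 forms. C7 and O3 are drawn with a double bond in the product, and C6 and O4 are drawn with a double bond on both sides.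

Now the forecaster's argument. The forecaster reasoned that the driving force would be enormous, since a charge-separated species with a small ring would become two neutral aldehyde groups. It reasoned that opening the small ring and the weakness of the bond from the positive oxygen to carbon should bring the barrier down. The forecaster thought that the hydroxyl group on C2 would make that carbon a slightly better target for C6. From all this it expected a low barrier. It also expected an early transition state, with the new carbon-carbon bond still long and with the ring bond expected to be only a little stretched.

Bond orders (Wiberg, IAO basis) and IAO charges are ours, at B3LYP-D3(BJ)/def2-SVP on the geometries of the data set of Grambow, Pattanaik and Green, as is any energy named at that level. The saddle point and the energies at ωB97X-D3/def2-TZVP are that set's own: electronic energies in the gas phase, each side as the set optimised it. The set checked that the motion of the imaginary mode fits the bonds that change, and it reports no path followed down from the saddle point. In the set the step runs the other way round, from the side told here as the product; the barrier at the set's level is counted from the set's own energies of the saddle point and of the side told here as the reactant.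

Geometry comes next in these notes, beginning with the ring bond. The optimised structures have C2-O3 measuring 1.42 Å in the reactant and C2-O3 measuring 2.00 Å at the transition state. On that stretch, the forecast of 1.75 Å for C2-O3 was 0.25 Å too short. The new bond is the next one to look at: the saddle point shows C2-C6 measuring 2.43 Å, against C2-C6 measuring 1.52 Å in the product. The blind forecast of 2.25 Å for C2-C6 at the transition state was 0.18 Å too short. For the other breaking bond the calculation finds C7-O4 measuring 1.42 Å in the reactant and C7-O4 measuring 1.56 Å at the transition state.

Bond orders say how far each bond has changed in the one picture at the saddle point. For the two breaking bonds, the bond order of C7-O4 at the transition state, 0.66, is larger than that of C2-O3, 0.38. The carbon-carbon contact comes with a C2-C6 bond order of 0.19 at the transition state. As shares: C2-O3 stands at 62% of its change in bond order, and C7-O4 stands at 27% of its change in bond order. Then C2-C6 stands at 19% of its change in bond order. Worth keeping in mind: C2-O3 is further along than C2-C6 at the transition state. Over the set, the three forming and breaking bonds have made 36% of their change in bond order on average at the transition state. Concerning the position of the saddle point, the blind forecast that the transition state would be early holds: this is an early transition state.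

One charge pair for later use: O3 is the atom that the breaking ring bond leaves, and the computed charges are -0.40 e on O3 in the reactant and -0.52 e on O3 at the transition state.

Energies close the notes. The two sides differ by a reaction energy that comes to -81.0 kcal/mol. For the way back the data set's energies give a reverse barrier of 101.2 kcal/mol above the product. In the direction told here the saddle point stands at a barrier of 20.2 kcal/mol above the reactant. Against that number, the blind forecast of 12.0 kcal/mol for the barrier was 8.2 kcal/mol too low. A second calculation, at the more reliable ωB97M-V/def2-TZVP//B3LYP-D3(BJ)/def2-SVP, gives this step a reaction energy of -72.4 kcal/mol.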